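Which bonds have to be made and which broken in `CC/[CH:1]=[N+:9](/C)[O-:8].C1COC([C:6]#[N:2])O1>>CC[C@@H:1]1[N:9](C)[O:8][C:6](C2OCCO2)=[N:2]1`? Two bonds form, C1-N2 and O8-C6, and none is drawn as breaking. C1-N9 drops to a single bond. N2-C6 is a triple bond on the left and a double bond on the right. C1, N9, O8, C6 and N2 close a ring of five atoms, with the ethyl group on C1, the methyl group on N9 and the dioxolane ring on C6.

The step drawn here, read from left to right, is a 1,3-dipolar cycloaddition of a nitrone to a cyano group.

So far that is a drawing. What has to be known next? How high is the saddle point between these two ends, and counted from what? And if someone quotes one figure as the barrier, does that figure stay the same when the method changes on the same structures?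

A figure needs its terms first. In what comes, unless something else is named, an energy here is an electronic energy at ωB97M-V/def2-TZVP on geometries from B3LYP-D3(BJ)/def2-SVP in the gas phase and a barrier is counted from the separated molecules. For the step above, the calculation finds a barrier that comes to 9.5 kcal/mol in electronic energy above the separated molecules at ωB97M-V/def2-TZVP//B3LYP-D3(BJ)/def2-SVP in the gas phase.

Is that the barrier, or one reading of it among several? Level after level on the same structures (the saddle point and the minima on both sides, from B3LYP-D3(BJ)/def2-SVP), the barrier in electronic energy above the separated molecules in the gas phase reads 6.4 kcal/mol at B3LYP-D3(BJ)/def2-SVP, 11.4 kcal/mol at B3LYP-D3(BJ)/def2-TZVP, 8.5 kcal/mol at PBE0-D3(BJ)/def2-TZVP, 13.0 kcal/mol at ωB97X-D/def2-TZVP and 9.5 kcal/mol at ωB97M-V/def2-TZVP.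

A sceptic then wants each reading held against the level that supplied the geometries, the reference for every shift. In the first comparison, in electronic energy in the gas phase, the change from B3LYP-D3(BJ)/def2-SVP to B3LYP-D3(BJ)/def2-TZVP//B3LYP-D3(BJ)/def2-SVP raises the barrier, counted from the separated molecules, by 5.0 kcal/mol. In the second, in electronic energy in the gas phase, the change from B3LYP-D3(BJ)/def2-SVP to PBE0-D3(BJ)/def2-TZVP//B3LYP-D3(BJ)/def2-SVP raises the barrier, counted from the separated molecules, by 2.1 kcal/mol. In the third, in electronic energy in the gas phase, the change from B3LYP-D3(BJ)/def2-SVP to ωB97X-D/def2-TZVP//B3LYP-D3(BJ)/def2-SVP raises the barrier, counted from the separated molecules, by 6.6 kcal/mol.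

Last comes the other end of the path: where does the step lead, once the ring has closed? The path has a reaction energy that comes to -18.9 kcal/mol in electronic energy between the minima at the two ends of the path at B3LYP-D3(BJ)/def2-SVP in the gas phase. The step has a reaction energy that comes to -21.8 kcal/mol in electronic energy between the minima at the two ends of the path at ωB97M-V/def2-TZVP//B3LYP-D3(BJ)/def2-SVP in the gas phase.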